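In `O=[C:8]=[CH:4]Cl.C1C[CH:5]=[CH:2]O1>>O=[C:8]1[C@H:4](Cl)[C@H:5]2CCO[C@@H:2]12`, the bonds to be made are C4-C5 and C8-C2. As drawn, from left to right, this step is a [2+2] cycloaddition of a ketene with an alkene to a cyclobutanone. No atom leaves either partner, and no bond is lost outright. The ketene on the left is chloroketene: C8 carries the oxygen and is double-bonded to C4, and C4 carries a chlorine and a hydrogen. Its partner is a five-membered ring of one oxygen and four carbons, with a double bond between C2 and C5. C2 is bonded to the ring oxygen, C5 to a ring methylene, and each of the two carries one hydrogen. On the right stands a single bicyclic molecule. C4-C8 drops to a single bond, and C2-C5 drops to a single bond. The new four-membered ring runs C8, C4, C5, C2 and shares C2-C5 with the five-membered ring. The product is drawn with a defined configuration at C4, C5 and C2. Only the level of the energy changes: the geometries are those of B3LYP-D3(BJ)/def2-SVP; each reaction energy is taken between the separate, relaxed molecules of the two sides; all energies are electronic energies in the gas phase. The reaction energy of this step is -24.1 kcal/mol at B3LYP/def2-SVP, -30.5 kcal/mol at B3LYP-D3(BJ)/def2-SVP; the shift is -6.4 kcal/mol. For this class (85 counted steps), shifts run from -7.5 kcal/mol to -5.0 kcal/mol in eight cases of ten, with a median of -6.2 kcal/mol; this step, one of those counted, lies inside that span. For a further step of this class, take 6.2 kcal/mol off the value at B3LYP/def2-SVP, and the result estimates its reaction energy at B3LYP-D3(BJ)/def2-SVP, give or take 1.3 kcal/mol, that span's farthest reach from its median; that margin is on the change of level alone. On this step: -24.1 kcal/mol less 6.2 kcal/mol gives -30.3 kcal/mol; the value computed at B3LYP-D3(BJ)/def2-SVP is -30.5 kcal/mol, a gap of 0.2 kcal/mol, inside the margin.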